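`CO/[CH:6]=[CH:5]/[CH:3]=[CH:4]/C.FC(F)(F)[CH:9]=[O:2]`

Both reactions start from the same diene, `C/[CH:4]=[CH:3]/[CH:5]=[CH:6]/OC`, which carries a methoxy group on C6 and a methyl group on C4, and both join it to the carbon-oxygen double bond of an aldehyde. In both, C4-C9 and C6-O2 form. C3-C5 rises to a double bond, while C4-C3, C5-C6 and C9-O2 each drop to a single bond. One thing differs: the group on C9. The trifluoromethyl member uses the aldehyde `[O:2]=[CH:9]C(F)(F)F`, and the methyl member uses the aldehyde `CC=O`. This group sits directly on an atom that gains a bond in the step. How high is the barrier with each group? How far has each new bond come at the transition state? Where does each reaction end?

What follows is electronic energy at ωB97M-V/def2-TZVP on geometries from B3LYP-D3(BJ)/def2-SVP in the gas phase wherever nothing else is named, with each barrier counted from the separated molecules. With the group on C9 exchanged, going from the methyl member to the trifluoromethyl member lowers the barrier in electronic energy above the separated molecules at ωB97M-V/def2-TZVP//B3LYP-D3(BJ)/def2-SVP in the gas phase by 11.3 kcal/mol, from 23.2 kcal/mol to 11.9 kcal/mol.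

Next come the two transition states, both exo, in each of which the reacting atoms form a ring of six atoms. Charges are IAO charges and bond orders are Wiberg bond orders in the IAO basis, at B3LYP-D3(BJ)/def2-SVP. C4-C9 is the new bond at the atom bearing the group. How does it stand against C6-O2? At the transition state of the trifluoromethyl member, C4-C9 is further along than C6-O2. How far have the two new bonds come in each member? The mean share of their change in bond order that the two forming bonds have made at the transition state of the trifluoromethyl member, 34%, is smaller than that at the transition state of the methyl member, 40%. As for the place on the path, the transition state of the trifluoromethyl member is early, and the transition state of the methyl member is central. The atom bearing the group comes next: the charge on C9 at the transition state of the trifluoromethyl member, 0.10 e, is more negative than that at the transition state of the methyl member, 0.16 e. Among the other atoms of the two new bonds, the two members are about the same in the charge on C4, the charge on C6 and the charge on O2, all at the transition state. How evenly do the two new bonds change? The synchronicity at the transition state of the methyl member, 0.78, is larger than that at the transition state of the trifluoromethyl member, 0.70. And where does each reaction end? The reaction energy in electronic energy between the separate, relaxed molecules of the two sides at ωB97M-V/def2-TZVP//B3LYP-D3(BJ)/def2-SVP in the gas phase for the trifluoromethyl member, -38.5 kcal/mol, is lower than that for the methyl member, -29.5 kcal/mol. In the energies of the geometry optimisation itself, the barrier in electronic energy above the separated molecules at B3LYP-D3(BJ)/def2-SVP in the gas phase for the trifluoromethyl member, 5.1 kcal/mol, is lower than that for the methyl member, 18.6 kcal/mol.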